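`CCC(=O)C[N+:2]([B-:7](F)(F)[CH2:8][CH:1]=[CH2:5])=[CH2:4]>>CCC(=O)C[N:2]([B:7](F)F)[CH2:4][CH2:5][CH:1]=[CH2:8]`

`F[B-:7](F)([CH2:8][CH:1]=[CH2:5])[N+:2](Cc1ccco1)=[CH2:4]>>F[B:7](F)[N:2](Cc1ccco1)[CH2:4][CH2:5][CH:1]=[CH2:8]`

The two reactions drawn here belong to one class: read from left to right, each is a transfer of the allyl group from boron to the imine carbon within the adduct of an allylborane with an imine, over a ring of six, giving an aminoborane.

The single change between the two structures is the group on the methylene carbon attached to N2: the propanoyl member carries a propanoyl group there, the 2-furyl member a 2-furyl group. The rest of the two reactants is the same. In each, N2 is doubly bonded to the terminal methylene carbon C4 and singly bonded to B7, with a formal positive charge on N2 and a formal negative charge on B7. B7 also carries two fluorine atoms and an allyl group, bonded through C8, in which C1 is doubly bonded to the terminal carbon C5. In both reactions C5-C4 forms and C8-B7 breaks, while C5-C1 drops to a single bond, C1-C8 rises to a double bond and N2-C4 drops to a single bond. The reacting atoms C4, N2, B7, C8, C1 and C5 make up the ring of six. The changed group stands outside this ring, further off: one methylene carbon separates it from N2. Each product is a neutral aminoborane in which N2 bears the difluoroboryl group, a butenyl chain of C4, C5, C1 and C8, and the methylene carbon with its group.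

The numbers compared are barriers at B3LYP-D3(BJ)/def2-SVP in the gas phase; both members' barriers are counted from the reactant at its lowest located minimum; which barrier is the lower is said only for gaps over 1.0 kcal/mol; no structure is optimised anew for the other kind of energy: geometries and harmonic frequencies are those of B3LYP-D3(BJ)/def2-SVP; the free energies are for 298.15 K, each molecule taken as an ideal gas at 1 atm. Each member's transition state is a boat; the chair paths are not compared here.

The barriers in electronic energy are 11.6 kcal/mol for the propanoyl member and 10.2 kcal/mol for the 2-furyl member, a gap of 1.4 kcal/mol with the 2-furyl member as the lower.

In free energy one finds a barrier of 12.7 kcal/mol for the propanoyl member and of 11.8 kcal/mol for the 2-furyl member; with 0.9 kcal/mol between the two, the barriers are too close to call.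

Going from electronic energy to free energy, the barrier of the propanoyl member moves by +1.1 kcal/mol, that of the 2-furyl member by +1.6 kcal/mol; taken as the 2-furyl member's barrier less the propanoyl member's, the gap is -1.4 kcal/mol in electronic energy and -0.9 kcal/mol in free energy, a move of 0.5 kcal/mol.

Over 101 counted pairs, made of 97 reactions of this class, a barrier's move has a median size of 1.6 kcal/mol, a gap's move one of 0.3 kcal/mol, and eight of ten gaps move by no more than 0.7 kcal/mol; of the 71 pairs whose gap is called in electronic energy, the order in free energy is the same in 64, the reverse in none and too close to call in 7; this pair is one of those counted.

If a further pair of this class is in question, carry the gap over from electronic energy to free energy unchanged and allow 0.7 kcal/mol, which covers eight cases of ten; a barrier by itself moves by 1.6 kcal/mol in the median, at least twice as far as a gap (0.3 kcal/mol); these numbers are on the change of the kind of energy alone, not on how true the harmonic treatment is.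

Here the gap moves by 0.5 kcal/mol, which is within the allowance of 0.7 kcal/mol; the 2-furyl member has the lower barrier in electronic energy; in free energy the two are too close to call.

How often such an estimate holds was counted on some computed cases of the class; for further cases it may hold less often.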